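`C[N:1]=[N+:3]=[N-:7].Fc1c(F)c(F)c([C:9]#[CH:2])c(F)c1F`

How far along its path does the saddle point of this step lie, and where does that stand among the steps of its class?

The ring of atoms in which the bonds change runs through N1, N3, N7, C9 and C2 of the reaction `C[N:1]=[N+:3]=[N-:7].Fc1c(F)c(F)c([C:9]#[CH:2])c(F)c1F>>C[n:1]1[n:3][n:7][c:9](-c2c(F)c(F)c(F)c(F)c2F)[cH:2]1`. At the saddle point these reacting atoms form a ring of five atoms. The step drawn here, read from left to right, is a 1,3-dipolar cycloaddition of an azide to an alkyne.

The azide `C[N:1]=[N+:3]=[N-:7]` is a chain of three nitrogen atoms. N1 carries a methyl group, N3 stands in the middle of the chain with a formal positive charge, and N7 is the terminal atom, with a formal negative charge and no substituent. The alkyne `[CH:2]#[C:9]c1c(F)c(F)c(F)c(F)c1F` has its triple bond between C2 and C9. C2 is the terminal alkyne carbon and carries one hydrogen atom. C9 carries a pentafluorophenyl group: a benzene ring joined to C9 through one ring carbon, with fluorine on each of the other five ring carbons. Two of these fluorine atoms stand on the ring carbons right next to the one joined to C9.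

Two bonds form between the partners. N1-C2 forms between the nitrogen that bears the methyl group and the carbon that bears the hydrogen. N7-C9 forms between the terminal nitrogen and the carbon that bears the pentafluorophenyl group. Every link drawn in the reactants is still there in the product `C[n:1]1[cH:2][c:9](-c2c(F)c(F)c(F)c(F)c2F)[n:7][n:3]1`, which holds a ring of three nitrogen atoms and two carbon atoms, in the sequence N1, N3, N7, C9, C2 and back to N1. In this ring N1 carries the methyl group, C2 its hydrogen and C9 the pentafluorophenyl group, while N3 and N7 carry no substituent. C2 stands between N1 and C9. C2-C9 is drawn triple in the alkyne and is a ring bond in the product. N1-N3 and N3-N7 are drawn double in the azide and are ring bonds in the product.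

How far a bond has come means the share that it has made of its change in Wiberg bond order between the path's two ends; energies are electronic, at B3LYP-D3(BJ)/def2-SVP, in the gas phase, counted from the complex of the two partners. This step's barrier is 18.4 kcal/mol and its reaction energy -70.5 kcal/mol. The saddle point in numbers: N1-C2 2.08 Å (bond order 0.33) and N7-C9 2.31 Å (bond order 0.25). There the two forming bonds have come 22% of their way on the mean; in its class, 204 steps computed alike, the median is 22% and eight of ten lie between 21% and 24%: this step lies at that median. Up to a reaction energy of -66.6 kcal/mol, their median, these steps make up the more downhill half, with saddle points at a median of 21%; the other half at 22%: within a point of each other: in this class the two halves do not part; this step is of the more downhill half. Three classes computed alike, in the order of their median reaction energies, each with that median and with the median of how far the bonds have come at its saddle points: this step's own class, 204 steps: -66.6 kcal/mol, 22%; 65 steps of the kind a 1,3-shift of boron from carbon to oxygen in an alpha-boryl ketone: -15.1 kcal/mol, 51%; 218 steps of the kind a [1,5]-sigmatropic shift of a silyl group around a cyclopentadiene ring: +1.8 kcal/mol, 51%. Within 2 points of the median of this step's class: there lie eight of ten or more of its steps, and so much a next step of the class has to allow for.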